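Student: How high is the barrier of this step, and how far does the number differ from one level of theory to another?

Tutor: Take the bonds that change in `O=[c:2]1[o:4][n:1][c:8](-[c:5]2ccc(-c3ccc(C(F)(F)F)cc3)o2)[o:9]1>>O=[C:2]=[O:4].FC(F)(F)c1ccc(-c2cc[c:5]([N:1]=[C:8]=[O:9])o2)cc1`: C5-N1 forms, while C5-C8, N1-O4 and C2-O9 break. Now read the drawing atom by atom. The reactant holds a five-membered ring of C2, O4, N1, C8 and O9, and a furan ring is attached to C8 through C5. On the right, C5 sits on N1, and N1, C8 and O9 form a chain. C2 carries O4 and its other oxygen away as carbon dioxide. The step drawn here, read from left to right, is a loss of carbon dioxide from a dioxazolone to an isocyanate (the Lossen type).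

One bond forms and three break. How high is the saddle point between the two sides? How far does that height differ from level to level? And what energy separates the reactant from the two products?

The saddle point and the minima on both sides were optimised at B3LYP-D3(BJ)/def2-SVP, and every other level here is a single point on those geometries. Energies are given in electronic energy at B3LYP-D3(BJ)/def2-SVP in the gas phase and a barrier is counted from the reactant at its lowest located minimum, unless something else is named.

Start with the geometry's own level, where the calculation finds a barrier of 40.0 kcal/mol at B3LYP-D3(BJ)/def2-SVP in the gas phase, in electronic energy, above the reactant at its lowest located minimum. The same saddle point has a barrier of 45.8 kcal/mol at M06-2X/6-311+G(d,p)//B3LYP-D3(BJ)/def2-SVP in the gas phase, in electronic energy, above the reactant at its lowest located minimum. The remaining single point assigns it a barrier of 44.5 kcal/mol at ωB97X-D/def2-TZVP//B3LYP-D3(BJ)/def2-SVP in the gas phase, in electronic energy, above the reactant at its lowest located minimum.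

Now the other end of the path, with carbon dioxide and the isocyanate as separate molecules. The step comes with a -43.4 kcal/mol reaction energy at B3LYP-D3(BJ)/def2-SVP in the gas phase, in electronic energy, between the separate, relaxed molecules of the two sides. For the same two sides, the next single point yields a -44.2 kcal/mol reaction energy at M06-2X/6-311+G(d,p)//B3LYP-D3(BJ)/def2-SVP in the gas phase, in electronic energy, between the separate, relaxed molecules of the two sides. The last one yields a -44.4 kcal/mol reaction energy at ωB97X-D/def2-TZVP//B3LYP-D3(BJ)/def2-SVP in the gas phase, in electronic energy, between the separate, relaxed molecules of the two sides.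

Back to the saddle point for your second question, taking the levels in the same order. With B3LYP-D3(BJ)/def2-SVP as the reference, M06-2X/6-311+G(d,p)//B3LYP-D3(BJ)/def2-SVP gives a barrier, counted from the reactant at its lowest located minimum, that is 5.8 kcal/mol higher, in electronic energy in the gas phase. Turning to the last single point, with B3LYP-D3(BJ)/def2-SVP as the reference, ωB97X-D/def2-TZVP//B3LYP-D3(BJ)/def2-SVP gives a barrier, counted from the reactant at its lowest located minimum, that is 4.5 kcal/mol higher, in electronic energy in the gas phase.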